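Which bonds are gone and which are new when the step `C[C@H:4]1[CH:6]=[C:3](c2ccc(F)cc2)[CH2:8][C:1](=O)[O:9]1>>C/[CH:4]=[CH:6]\[C:3](c1ccc(F)cc1)=[CH2:8].O=[C:1]=[O:9]` is read from left to right?

As drawn, from left to right, this step is a retro-hetero-Diels-Alder loss of carbon dioxide from a 3,6-dihydro-2-pyranone to a diene.

A methyl group and one hydrogen sit on C4, the stereocentre of the drawing, and C4 is bonded to the ring oxygen O9. A fluorophenyl group sits on C3, one end of the ring's double bond C3-C6. C8, a methylene carbon, lies between C3 and the carbonyl carbon C1, and C1 carries a carbonyl oxygen beside O9, the two oxygens of an ester group. The reactant `C[C@H]1C=C(c2ccc(F)cc2)CC(=O)O1` is one molecule, a six-membered ring of five carbons and one oxygen. The product side holds two molecules: the open-chain diene `C=C(/C=C\C)c1ccc(F)cc1` and carbon dioxide `O=C=O`.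

Two bonds of the ring break: C8-C1, between two carbons, and C4-O9, between carbon and oxygen. No atom pair is newly joined: what is new on the product side is three double bonds. In carbon dioxide, O9-C1 rises to a double bond. In the diene, C8-C3 rises to a double bond and C6-C4 rises to a double bond, and C3-C6 drops to a single bond. The C8 end of the diene is a methylene group. Its C4 end carries the methyl group, drawn cis to C3 across the C6-C4 double bond, and the stereocentre at C4 is gone.

Energies, geometries and harmonic frequencies alike come from B3LYP-D3(BJ)/def2-SVP, gas phase; throughout this class one molecule becomes two; for both reaction energies the reactant side's energy is taken off the product side's: a difference between the separate, relaxed molecules of the two sides. In electronic energy the reaction energy is 6.7 kcal/mol, with zero-point energy 3.1 kcal/mol: this step's correction comes to -3.6 kcal/mol. Every vibration keeps some energy even at absolute zero, its zero-point energy; one molecule ends as two, so some vibrations have turned into free motion, and the product side holds less zero-point energy. Whatever the class, over 8,144 computed steps in which one molecule becomes two, the largest with 24 non-hydrogen atoms, -3.8 kcal/mol is the median correction, and from -5.0 kcal/mol to -2.4 kcal/mol lie four in five; without a class to go by, the estimate is the electronic reaction energy less 3.8 kcal/mol, give or take 1.4 kcal/mol. In this one class 492 steps are counted: median correction -3.6 kcal/mol, four fifths of them between -3.9 kcal/mol and -3.3 kcal/mol; the step told here stands inside that range. With the class known, take 3.6 kcal/mol off a further step's electronic reaction energy to get the one with zero-point energy, with a margin of 0.3 kcal/mol, as far as that range reaches from the median; what the margin covers is the correction's spread, not the error of a reaction energy. Worked on this step, the rule by the count of molecules gives 2.9 kcal/mol; computed: 3.1 kcal/mol; 0.2 kcal/mol apart, inside the count's margin of 1.4 kcal/mol. With the class's median, 6.7 kcal/mol less 3.6 kcal/mol, the estimate for this step, 3.1 kcal/mol, meets the computed value to the tenth; the nearer estimate is the class's.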